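`Fc1ccccc1[C:6]#[N+:8][O-:4].C[C:1](F)=[CH2:9]>>C[C@@:1]1(F)[C:6](c2ccccc2F)=[N:8][O:4][CH2:9]1`

`Fc1ccc([C:6]#[N+:8][O-:4])cc1.C[C:1](F)=[CH2:9]>>C[C@:1]1(F)[C:6](c2ccc(F)cc2)=[N:8][O:4][CH2:9]1`

One class holds both reactions shown: taken from left to right as drawn, either one is a 1,3-dipolar cycloaddition of a nitrile oxide to an alkene.

The single change between the two reactions is the place of the fluorine atom on the phenyl ring bonded to C6: the 2-fluorophenyl member has it on the ring carbon adjacent to the one bonded to C6, the 4-fluorophenyl member on the ring carbon opposite that one. On the left-hand side of each reaction stand two molecules. One is the nitrile oxide, with the chain C6, N8, O4, a triple bond between C6 and N8, a formal positive charge on N8 and a formal negative charge on O4. The other is an alkene, whose double bond joins C1, bearing a fluorine atom and a methyl group, to the methylene end C9. On the right-hand side stands one neutral molecule with a five-membered ring of C1, C6, N8, O4 and C9. The right-hand side has two bonds that the left-hand side lacks, C6-C1 and O4-C9. C1-C9 drops to a single bond, and C6-N8 is a double bond on the right-hand side. No atom pair bonded on the left-hand side is unbonded on the right-hand side. The fluorophenyl group sits on C6 on both sides, an atom whose bonds change. Its fluorine atom stands three bonds from C6 in the 2-fluorophenyl member and five bonds from C6 in the 4-fluorophenyl member.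

Right-hand side less left-hand side, taken between the separate, relaxed molecules of the two sides: that is either member's reaction energy; reactants and products keep the structures optimised at B3LYP-D3(BJ)/def2-SVP, at whichever level their energy is computed; lower means further towards the negative; at 1.0 kcal/mol or less apart, two reaction energies are too close to call; gas phase and electronic energy are common to the four reaction energies.

At B3LYP-D3(BJ)/def2-SVP the 2-fluorophenyl member shows a reaction energy of -38.8 kcal/mol, the 4-fluorophenyl member one of -40.3 kcal/mol: the 4-fluorophenyl member is lower in reaction energy by 1.5 kcal/mol.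

The 2-fluorophenyl member's reaction energy at ωB97M-V/def2-TZVP amounts to -45.4 kcal/mol, the 4-fluorophenyl member's to -46.3 kcal/mol, 0.9 kcal/mol from each other: no lower member is named.

The 4-fluorophenyl member's reaction energy less the 2-fluorophenyl member's equals the energy of an exchange on paper, in which the 4-fluorophenyl member's reaction runs forwards and the 2-fluorophenyl member's backwards.

The shifts from B3LYP-D3(BJ)/def2-SVP to ωB97M-V/def2-TZVP are -6.6 kcal/mol (the 2-fluorophenyl member) and -6.0 kcal/mol (the 4-fluorophenyl member); the difference reads -1.5 kcal/mol at B3LYP-D3(BJ)/def2-SVP and -0.9 kcal/mol at ωB97M-V/def2-TZVP and so changes by 0.6 kcal/mol.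

The count for this class covers 865 pairs built from 961 reactions: a pair's difference changes by a median of 0.5 kcal/mol, against 7.1 kcal/mol for a reaction energy alone, both as sizes; in eight pairs out of ten the change is 1.1 kcal/mol or less; a lower member is named at B3LYP-D3(BJ)/def2-SVP in 624 pairs; at ωB97M-V/def2-TZVP that member stays lower in 542, gives way in none, and the call is too close in 82; this pair is part of that count.

If a further pair from the class is to be judged, the difference at B3LYP-D3(BJ)/def2-SVP serves as the estimate at ωB97M-V/def2-TZVP, to within 1.1 kcal/mol eight times out of ten; the ranking is kept in 542 of 624 ranked pairs; for a single reaction energy the median shift is 7.1 kcal/mol, two times the difference's 0.5 kcal/mol or more; the accuracy of either level is not what these counts test.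

The rule, applied to this pair, misses by 0.6 kcal/mol, within the 1.1 kcal/mol allowed; and a ranking is possible at B3LYP-D3(BJ)/def2-SVP (the 4-fluorophenyl member lower) but not at ωB97M-V/def2-TZVP.

How often such an estimate holds was counted on some computed cases of the class; for further cases it may hold less often.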